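A: From `c1(ccc(cc1)OC[C:4]#[CH:9])-c1c(c1)=O.C1(CCCCC1)[N:1]=[N+:2]=[N-:7]>>C1C(CCCC1)[n:1]1[n:2][n:7][c:4](COc2ccc(-c3c(c3)=O)cc2)[cH:9]1` the forecaster reasoned that the cyclopropenone and the aryl ring would lie too far from the reacting atoms to matter electronically.

B: What is the step, as drawn?

A: In kind, the step is a cycloaddition of an azide to a terminal alkyne that gives the 1,4-triazole.

B: Which bonds form?

A: C9-N1 and C4-N7 form, and they close the triazole ring.

B: How did the forecaster read the alkyne?

A: It judged the alkyne to be essentially unactivated, with a mild inductive pull from the ether oxygen.

B: Then where should the cost of the barrier come from?

A: The forecaster argued that the azide and the alkyne would both have to bend away from linearity, and that this distortion would be the main expense.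

B: Would polarity help?

A: The forecaster expected scarcely any polar help, since an alkyl azide should be neither strongly electron-poor nor strongly electron-rich.

B: Anything that might pull the barrier down?

A: It reasoned that a barrier in electronic energy should sit below a free energy barrier. A dispersion contact between the cyclohexyl ring and the substrate should lower it slightly as well.

B: And the shape of the transition state?

A: The forecaster expected both forming bonds to be long and somewhat unequal. It reasoned that N1 would attack the unsubstituted terminal carbon C9 and so approach more closely. It thought that N7 would have a harder reach to C4, which carries the substituent, so it expected C4-N7 to be the longer bond.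

B: Now the calculation. What lies behind its numbers?

A: Energies and structures were produced by the neural network potential OrbMol v2. The potential imitates ωB97M-V/def2-TZVPD. A small network trained on like steps at the potential's target DFT level corrected geometries and energies alike. The zero is the separated molecules, in gas-phase electronic energy.

B: How high is the barrier?

A: The computation shows a barrier that comes to 17.9 kcal/mol. The blind guess of 18.0 kcal/mol for the barrier lies 0.1 kcal/mol over the calculated value. The path was followed from a single initial conformer.

B: And the overall energy of the step?

A: The two sides differ by a -76.6 kcal/mol reaction energy, between the isolated, relaxed molecules of the two sides.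

B: What can you tell me about the bonding at the saddle point?

A: Charges and Wiberg bond orders are from GFN2-xTB. The three bonds of the reacting groups appear as C9-C4 with a bond order of 2.59 at the saddle point, N1-N2 with a bond order of 1.49 and N2-N7 with a bond order of 2.08. The two new bonds appear as C9-N1 with a bond order of 0.26 and C4-N7 with a bond order of 0.25.

B: What do the new bonds measure in the product?

A: The optimised structure has a C9-N1 distance of 1.35 Å in the path's last minimum and C4-N7 at 1.35 Å at the path's end.

B: And at the saddle point?

A: That structure has C9-N1 at 2.10 Å in the transition structure. The forecast of 2.08 Å for C9-N1 is 0.02 Å shorter than the calculated value.

B: The other one?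

A: Here the computed geometry shows C4-N7 at 2.18 Å in the transition structure. The guess of 2.22 Å for C4-N7 is 0.04 Å longer than the calculated value.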